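What path does the reaction `C1CC[CH:3]=[N+:6]([O-:8])C1.COC(=O)[C:7]#[N:5]>>COC(=O)[C:7]1=[N:5][C@@H:3]2CCCC[N:6]2[O:8]1` take, and how high is its barrier?

Two bonds have to be made: C3-N5 forms between the ring carbon of the nitrone and the nitrogen of the nitrile, and O8-C7 forms between the nitrone oxygen and the nitrile carbon. The drawing breaks no bond outright. C3-N6 drops to a single bond, and N5-C7 is a triple bond on the left and a double bond on the right. The nitrone is a six-membered ring in which C3 is double-bonded to N6, and O8 sits on N6; N6 bears the formal positive charge and O8 the formal negative one. The nitrile carries the ester group on C7, and that group stays there. On the right both formal charges are gone, and C3 is a stereocentre with one hydrogen. The new ring has five atoms, C3, N5, C7, O8 and N6, and it shares C3 and N6 with the six-membered ring.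

The step drawn here, read from left to right, is a 1,3-dipolar cycloaddition of a nitrone to a nitrile.

Unless something else is named, an energy here is an electronic energy at B3LYP-D3(BJ)/def2-SVP in the gas phase, and a barrier is counted from the complex of the two partners. Throughout, the charges are IAO charges and the bond orders are of Wiberg's kind, in the IAO basis. The atoms to look at along the path are C3 and N5 on one side of the new ring, O8 and C7 on the other.

24% into the stretch of the path in which the bonds change, the electronic energy at B3LYP-D3(BJ)/def2-SVP in the gas phase stands at 11.0 kcal/mol above the complex of the two partners; C3-N5 is 2.34 Å long (bond order 0.13), O8-C7 is 2.15 Å long (0.18).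

Where does the transition state lie? The transition state lies at 50% of the stretch of the path in which the bonds change. The path has a single stage.

How high does the transition state stand? The calculation gives an 18.0 kcal/mol barrier in electronic energy above the complex of the two partners at B3LYP-D3(BJ)/def2-SVP in the gas phase. Beside it stands a 17.4 kcal/mol barrier in electronic energy above the complex of the two partners at ωB97M-V/def2-TZVP//B3LYP-D3(BJ)/def2-SVP in the gas phase.

How far have the bond changes come at the transition state? Judged by how far the bond changes have come at the transition state, 43% on average (under 40% early, over 60% late), the transition state is central; the per cent of the stretch says where it lies on the way, which is another measure.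

What are the lengths of C3-N5 and O8-C7 at that point? 50% into the stretch of the path in which the bonds change, the electronic energy at B3LYP-D3(BJ)/def2-SVP in the gas phase stands at 18.0 kcal/mol above the complex of the two partners; C3-N5 is 2.06 Å long (bond order 0.39), O8-C7 is 1.77 Å long (0.51).

Now C3-N5 and O8-C7 once more, on the far side of the transition state, where the five-membered ring is taking its drawn shape. 99% into the stretch of the path in which the bonds change, the electronic energy at B3LYP-D3(BJ)/def2-SVP in the gas phase stands at 3.9 kcal/mol below the complex of the two partners; C3-N5 is 1.51 Å long (bond order 0.94), O8-C7 is 1.38 Å long (1.02).

The point at 99% of that stretch is not the path's end: its energy stands 10.0 kcal/mol above the minimum at the product end of the path. The step has a reaction energy of -13.9 kcal/mol in electronic energy between the minima at the two ends of the path at B3LYP-D3(BJ)/def2-SVP in the gas phase.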